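`FC(F)(F)c1ccc([C@@H:2]([CH2:7][CH:8]=[CH2:5])[CH:4]=[CH2:6])cc1`

At the saddle point, six atoms make up the ring in which the bonds change: C2, C4, C6, C5, C8 and C7, lying in a boat. Here is the step as drawn: `FC(F)(F)c1ccc([C@@H:2]([CH2:7][CH:8]=[CH2:5])[CH:4]=[CH2:6])cc1>>FC(F)(F)c1ccc(/[CH:2]=[CH:4]/[CH2:6][CH2:5][CH:8]=[CH2:7])cc1`. On the left, C2 carries a hydrogen, a benzene ring with the trifluoromethyl group at its para position, the alkene carbons C4 and C6, and the methylene carbon C7, which leads on to the second alkene, C8 and C5. Reading across to the right, C5-C6 forms and C7-C2 breaks. C8-C7 rises to a double bond, and so does C2-C4, while C5-C8 and C4-C6 each drop to a single bond. C2 is a stereocentre on the left and an alkene carbon on the right, now joined directly to C4 by the double bond that carries the benzene ring.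

As drawn, from left to right, this step is a Cope rearrangement.

The saddle point and the minima on both sides come from an optimisation at B3LYP-D3(BJ)/def2-SVP in the gas phase, and every other level here is a single point on those structures. A chemist planning this step has two plain questions. How high is the barrier, and what does the reaction energy come to? A third question is how far each number differs from level to level.

Unless the sentence names something else, read every energy as electronic energy at B3LYP-D3(BJ)/def2-SVP in the gas phase and every barrier as measured from the reactant at its lowest located minimum. For this step the calculation gives a barrier of 34.2 kcal/mol in electronic energy above the reactant at its lowest located minimum at B3LYP-D3(BJ)/def2-SVP in the gas phase. The change from left to right carries a -5.8 kcal/mol reaction energy in electronic energy between the reactant and the product, each at its lowest located minimum at B3LYP-D3(BJ)/def2-SVP in the gas phase.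

Take B3LYP-D3(BJ)/6-31G(d) now: the functional stays and the basis set is a different one. This single point yields a barrier of 34.1 kcal/mol in electronic energy above the reactant at its lowest located minimum at B3LYP-D3(BJ)/6-31G(d)//B3LYP-D3(BJ)/def2-SVP in the gas phase. Going from B3LYP-D3(BJ)/def2-SVP to B3LYP-D3(BJ)/6-31G(d)//B3LYP-D3(BJ)/def2-SVP, in electronic energy in the gas phase, moves the barrier, counted from the reactant at its lowest located minimum, by 0.1 kcal/mol: the two values count as about the same. For the overall step it yields a -5.9 kcal/mol reaction energy in electronic energy between the reactant and the product, each at its lowest located minimum at B3LYP-D3(BJ)/6-31G(d)//B3LYP-D3(BJ)/def2-SVP in the gas phase.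

Then comes B3LYP/6-31G(d), with that basis set kept and the dispersion term left off. Here the step has a barrier of 36.3 kcal/mol in electronic energy above the reactant at its lowest located minimum at B3LYP/6-31G(d)//B3LYP-D3(BJ)/def2-SVP in the gas phase. Going from B3LYP-D3(BJ)/def2-SVP to B3LYP/6-31G(d)//B3LYP-D3(BJ)/def2-SVP, in electronic energy in the gas phase, raises the barrier, counted from the reactant at its lowest located minimum, by 2.1 kcal/mol. The overall step has a -8.1 kcal/mol reaction energy in electronic energy between the reactant and the product, each at its lowest located minimum at B3LYP/6-31G(d)//B3LYP-D3(BJ)/def2-SVP in the gas phase.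

Then comes M06-2X/def2-TZVP, where functional and basis set both differ from those of the optimisation. This single point yields a barrier of 40.9 kcal/mol in electronic energy above the reactant at its lowest located minimum at M06-2X/def2-TZVP//B3LYP-D3(BJ)/def2-SVP in the gas phase. Going from B3LYP-D3(BJ)/def2-SVP to M06-2X/def2-TZVP//B3LYP-D3(BJ)/def2-SVP, in electronic energy in the gas phase, raises the barrier, counted from the reactant at its lowest located minimum, by 6.7 kcal/mol. For the overall step it yields a -4.5 kcal/mol reaction energy in electronic energy between the reactant and the product, each at its lowest located minimum at M06-2X/def2-TZVP//B3LYP-D3(BJ)/def2-SVP in the gas phase.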